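In the dipole `CC(C)[C:7]#[N+:4][O-:2]`, C7 bears the branched isopropyl group and is triply bonded to N4, which carries a formal positive charge and is joined to O2, the formally negative terminus. Its partner `c1ccc([C:8]#[CH:1])nc1` is a terminal alkyne: C1 holds only a hydrogen, and C8 holds a pyridine ring, attached through the ring carbon adjacent to the ring nitrogen. Each end of the dipole can reach each end of the triple bond, and the two alkyne carbons are unlike, so two products can be drawn. On the path named substituted carbon at oxygen, `CC(C)[C:7]#[N+:4][O-:2].c1ccc([C:8]#[CH:1])nc1>>CC(C)[c:7]1[n:4][o:2][c:8](-c2ccccn2)[cH:1]1`, C7-C1 and O2-C8 form, and the ring closes to `CC(C)[c:7]1[cH:1][c:8](-c2ccccn2)[o:2][n:4]1`, with the pyridine ring on the carbon attached to O2. On the path named substituted carbon at carbon, `CC(C)[C:7]#[N+:4][O-:2].c1ccc([C:8]#[CH:1])nc1>>CC(C)[c:7]1[n:4][o:2][cH:1][c:8]1-c1ccccn1`, C7-C8 and O2-C1 form, and the ring closes to `CC(C)c1nocc1-c1ccccn1`, which places the carbon bearing the isopropyl group next to the carbon bearing the pyridine ring. Each product is drawn with a ring of five atoms.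

The forecaster reasoned that the two substituted ends would have to approach each other head-on if C7 met C8. The forecaster argued that bonding C7 to C1 would let C8 meet the small oxygen end. It reasoned that the carbon end of the dipole would be the orbital-dominant end and would seek the terminal carbon of the alkyne. The orbital coefficient there was thought to be largest. The forecaster thought that the isopropyl group would sharpen the penalty for the carbon-to-carbon pairing. The forecaster expected that the substituted carbon at oxygen path would have the lower barrier, and it guessed a definite gap between the two. Unless the sentence names something else, read every energy as electronic energy at ωB97M-V/def2-TZVP on geometries from B3LYP-D3(BJ)/def2-SVP in the gas phase and every barrier as measured from the separated molecules. The blind forecast that the substituted carbon at oxygen path would have the lower barrier does not hold: the barrier in electronic energy above the separated molecules at ωB97M-V/def2-TZVP//B3LYP-D3(BJ)/def2-SVP in the gas phase on the substituted carbon at carbon path, 11.8 kcal/mol, is lower than that on the substituted carbon at oxygen path, 13.8 kcal/mol. On the size of the separation, the blind forecast of 2.5 kcal/mol for the gap by which the substituted carbon at oxygen path would lie below the other, both barriers taken in electronic energy above the separated molecules at ωB97M-V/def2-TZVP//B3LYP-D3(BJ)/def2-SVP in the gas phase, came out 4.5 kcal/mol too large.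

At each saddle point the reacting atoms form a ring of five atoms, and the two forming bonds give a measure of its geometry. One optimised saddle point shows 2.18 Å for C7-C1 and 2.49 Å for O2-C8 at the transition state of the substituted carbon at oxygen path; its rival shows 2.28 Å for C7-C8 and 2.21 Å for O2-C1 at the transition state of the substituted carbon at carbon path. Between the two, the barrier in electronic energy above the separated molecules at ωB97M-V/def2-TZVP//B3LYP-D3(BJ)/def2-SVP in the gas phase of the substituted carbon at carbon path lies 2.0 kcal/mol below that of the substituted carbon at oxygen path. The substituted carbon at carbon path is favoured over the substituted carbon at oxygen path, of the paths computed.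

How do the two saddle points compare atom by atom? For what follows, the charges are IAO charges and the bond orders are of Wiberg's kind, in the IAO basis, at B3LYP-D3(BJ)/def2-SVP. The two paths are about the same in the charge on C7 and the charge on O2, all at the transition state. The alkyne carbons differ: one saddle point carries a charge of -0.23 e on C1 at the transition state of the substituted carbon at oxygen path and a charge of 0.01 e on C8. Its rival carries a charge of -0.08 e on C8 at the transition state of the substituted carbon at carbon path and a charge of -0.15 e on C1. As for position along the reaction coordinate, the transition state is early in both paths. At the transition state of the substituted carbon at carbon path, C7-C8 and O2-C1 are about equally far along.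

Beyond the saddle points lie the two ring products. For these two, the reaction energy in electronic energy between the separate, relaxed molecules of the two sides at ωB97M-V/def2-TZVP//B3LYP-D3(BJ)/def2-SVP in the gas phase on the substituted carbon at carbon path, -85.3 kcal/mol, is higher than that on the substituted carbon at oxygen path, -88.1 kcal/mol. For comparison, the barrier in electronic energy above the separated molecules at B3LYP-D3(BJ)/def2-SVP in the gas phase on the substituted carbon at carbon path, 7.5 kcal/mol, is lower than that on the substituted carbon at oxygen path, 9.0 kcal/mol.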